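Question: how far along its path does the saddle point of the step `N#CC[C@@H:7]1C[CH:5]=[CH:4][CH:6]=[CH:2]1>>N#CC[C:7]1=[CH:2][CH:6]=[CH:4][CH2:5]C1` lie, and where does that stand among the steps of its class?

H7-C5 is the bond that has to be made and H7-C7 the bond that has to be broken: H7 moves from C7 to C5. The step drawn here, read from left to right, is a [1,5]-sigmatropic hydrogen shift.

The reactant is a cyclohexadiene, a ring of six carbon atoms with two conjugated double bonds. Going round the ring, the atoms are C7, C2, C6, C4, C5 and one unlabelled methylene carbon, which closes the ring by joining C5 to C7. In the reactant, C2-C6 and C4-C5 are the double bonds, and C6-C4 is the single bond between them. C7 is a saturated ring carbon next to C2. It bears H7 and a cyanomethyl group, and as drawn it is a stereocentre. The cyano group therefore stands one carbon away from C7, with a methylene carbon between the two. C2, C6, C4 and C5 each bear one hydrogen and nothing else, and C5 has the unlabelled ring methylene as its neighbour.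

H7 travels between the two ends of the chain C7, C2, C6, C4, C5. Along that chain, C7-C2 rises to a double bond and C6-C4 rises to a double bond. C2-C6 drops to a single bond and C4-C5 drops to a single bond.

The product is again a cyclohexadiene built from the same six ring atoms, now with C7-C2 and C6-C4 as its double bonds. C7 has become a doubly bonded ring carbon that bears the cyanomethyl group and carries the end of the diene. C5 has become a ring methylene, bearing the former H7 beside the hydrogen it already had, and it stands next to the unlabelled methylene. The cyanomethyl group thus sits on a saturated carbon beside the diene in the reactant and on a carbon of the diene in the product.

Counted from the minimum at the reactant end of the path, the energies are electronic, at B3LYP-D3(BJ)/def2-SVP in the gas phase; how far a bond has come is measured by the share made of its change in Wiberg bond order from end to end of the path. The barrier comes to 41.8 kcal/mol, the reaction energy to -1.9 kcal/mol. The saddle point in numbers: H7-C5 1.52 Å (bond order 0.43) and H7-C7 1.52 Å (bond order 0.43). On the mean the two forming and breaking bonds have come 50% of their way at the saddle point; the 508 steps of its class computed alike show a median of 49%, eight of ten between 47% and 51%: this step lies at the upper edge of that span, within a point of its end. Up to a reaction energy of -3.4 kcal/mol, their median, these steps make up the half with the lower reaction energies, with saddle points at a median of 49%; the other half at 50%: within a point of each other: in this class the two halves do not part; this step is of the half with the higher reaction energies. Taken class by class, 87 classes computed alike: the classes' saddle points lie at a median of 27% in the third with the most downhill median reaction energies (-107.9 kcal/mol to -31.5 kcal/mol), 39% in the middle third, 51% in the third at the uphill end (-9.5 kcal/mol to +39.7 kcal/mol); this step's class, at -3.4 kcal/mol, belongs to the last third; for related steps textbooks know this direction, the more downhill the earlier the saddle point, as the Hammond postulate. In this step's class the bonds have come within 2 points of the class's median in eight of ten or more of the steps: so much to allow for on a next step of the class.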